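How do I read this step from its structures, atom by atom, and what stands on each of its two sides?

Let us start from the drawing itself: `C[S@:9](=[O:8])[S:2][CH2:5]c1ccc(C(F)(F)F)cc1>>C[S:9][OH:8].FC(F)(F)c1ccc([CH:5]=[S:2])cc1`.

As drawn, from left to right, this step is a syn elimination of a thiosulfinate over five centres, giving a thiocarbonyl compound and a sulfenic acid.

On the left stands one molecule. Its sulfur S9 carries a methyl group and the oxygen O8, joined to it by a drawn double bond, and it is drawn with a defined configuration. S9 is also bonded to a second sulfur, S2, and S2 is bonded to C5, a benzylic methylene carbon. C5 carries the hydrogen H5, and the benzene ring on C5 has a trifluoromethyl group in the para position.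

On the right stand two separate molecules. The sulfenic acid holds S9, O8 and H5, and the thiocarbonyl compound holds C5, S2 and the benzene ring with its trifluoromethyl group.

One bond joins atoms that have no bond on the left: H5-O8 forms. Two bonds are gone from the product side: H5-C5 breaks, and S2-S9 breaks, which parts the two sulfurs. C5-S2 rises to a double bond, and S9-O8 drops to a single bond. The configuration drawn at S9 on the left has no counterpart on the right, where S9 bears two groups. At the transition state the reacting atoms H5, C5, S2, S9 and O8 form a ring of five atoms.

Both reaction energies are differences between the separate, relaxed molecules of the two sides, product side less reactant side; the level is B3LYP-D3(BJ)/def2-SVP in the gas phase, for geometries and harmonic frequencies too; the class is one in which one molecule becomes two. For this step the calculation gives a reaction energy of 14.0 kcal/mol in electronic energy and of 11.9 kcal/mol with zero-point energy: its correction is -2.1 kcal/mol. Zero-point energy is what vibrations hold even at absolute zero; where one molecule splits, some of its vibrations turn into translation and rotation of the two parts, which takes from the product side's zero-point energy. Whatever the class, over 8,144 computed steps in which one molecule becomes two, the largest with 24 non-hydrogen atoms, the corrections have their median at -3.8 kcal/mol; -5.0 kcal/mol to -2.4 kcal/mol holds four in five; where no class is known, take 3.8 kcal/mol off the electronic reaction energy and keep a margin of 1.4 kcal/mol. Counting this class alone, 83 steps give a median correction of -2.5 kcal/mol, four in five between -2.8 kcal/mol and -2.0 kcal/mol; this step lies inside that range. The finer rule puts the reaction energy with zero-point energy of a further step of the class at its electronic reaction energy less 2.5 kcal/mol, margin 0.5 kcal/mol, as far as that range reaches from the median; the two margins come from how far the corrections scatter; the error of the level itself is in neither. For this step the coarser estimate is 10.2 kcal/mol, the computed value 11.9 kcal/mol: 1.7 kcal/mol away, outside the coarser rule's margin of 1.4 kcal/mol. With the class known, 14.0 kcal/mol less 2.5 kcal/mol comes to 11.5 kcal/mol, which leaves 0.4 kcal/mol to the computed 11.9 kcal/mol, inside the class's margin of 0.5 kcal/mol; here the class's rule comes nearer.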